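In `C[C@H:5]1[C:2](=O)[CH:4]=[C:7]1CC#N>>C/[CH:5]=[C:7](/CC#N)[CH:4]=[C:2]=O`, how far has C2-C5 come apart at the transition state, and what does the step cost?

As drawn, from left to right, this step is an electrocyclic ring opening of a cyclobutenone to a vinylketene.

Start with the drawing. The reactant is a four-membered ring with one carbonyl group and one ring double bond. C2 is the carbonyl carbon, C4 and C7 share the ring double bond, C5 bears the methyl group and a hydrogen, and C7 bears the cyanomethyl group. The only bond that has to break is C2-C5, the ring bond between the carbonyl carbon and the methyl-bearing carbon. The drawn product is an open chain, and the rest of the bonding has to shift to reach it: C2-C4 rises to a double bond, C7-C5 rises to a double bond, and C4-C7 drops to a single bond.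

Three questions remain. How long is the breaking bond at the saddle point? How far have the bonds around the ring moved by then? What happens to the charges at the two ends of the breaking bond?

Along the optimised path, the bond runs from C2-C5 measuring 1.57 Å at the reactant end of the path to C2-C5 measuring 2.12 Å at the transition state. Bond orders are Wiberg bond orders in the IAO basis and charges are IAO charges, at B3LYP-D3(BJ)/def2-SVP. The breaking bond stands at a C2-C5 bond order of 0.41 at the transition state, and C2-C5 has made 58% of its change in bond order. The remaining ring bonds show a C2-C4 bond order of 1.34, a C7-C5 bond order of 1.32 and a C4-C7 bond order of 1.39. This is a central transition state, and along the path the bonds change in one stage.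

Now the charges. The carbonyl end of the breaking bond is C2 with a charge of 0.38 e at the reactant end of the path and C2 with a charge of 0.40 e at the transition state. The methyl-bearing end is C5 with a charge of -0.15 e at the reactant end of the path and C5 with a charge of -0.22 e at the transition state.

That leaves the cost of the step. Unless the sentence names something else, read every energy as free energy (harmonic, 1 M) at ωB97M-V/def2-TZVP on geometries from B3LYP-D3(BJ)/def2-SVP in the gas phase and every barrier as measured from the minimum at the reactant end of the path. The climb comes out as a barrier of 30.1 kcal/mol at ωB97M-V/def2-TZVP//B3LYP-D3(BJ)/def2-SVP in the gas phase, in free energy (harmonic, 1 M), above the minimum at the reactant end of the path. The step closes with a reaction energy of -3.1 kcal/mol at ωB97M-V/def2-TZVP//B3LYP-D3(BJ)/def2-SVP in the gas phase, in free energy (harmonic, 1 M), between the minima at the two ends of the path.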